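The one bond that has to be broken in `C[C@H:5]1[CH2:2][C:7](c2ccoc2)=[N:8]1>>C/[CH:5]=[N:8]/[C:7](c1ccoc1)=[CH2:2]` is C2-C5, and the other three changes are changes of bond order along C2-C7, N8-C5 and C7-N8. As drawn, from left to right, this step is a four-electron ring opening of a 1-azetine. The reactant `C[C@H:5]1[CH2:2][C:7](c2ccoc2)=[N:8]1` is a four-membered ring of three carbons and one nitrogen, with the atoms in the sequence C5, C2, C7, N8. The ring's double bond joins C7 and N8, and N8 is joined to C5 by a single bond. C5 is the stereocentre of the molecule and carries a methyl group and one hydrogen. C2 is a methylene group between C5 and C7. C7 carries a furan ring, attached through a beta carbon of the furan. N8 has two neighbours, C7 and C5, and carries neither hydrogen nor substituent. As C2-C5 breaks, the ring opens between the methylene carbon and the methyl-bearing carbon, and N8 remains as the link between C5 and C7. C2-C7 rises to a double bond, N8-C5 rises to a double bond, and C7-N8 drops to a single bond. No new sigma bond appears anywhere in the step. The open chain `[CH2:2]=[C:7](/[N:8]=[CH:5]/C)c1ccoc1` has C2 as a terminal methylene group on C7. C5 is now an imine carbon and no longer a stereocentre, and it is drawn with its methyl group and C7 on opposite sides of the new double bond. Every hydrogen stays on its carbon, and the furan ring and the methyl group keep all their bonds.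
Electronic energies in the gas phase, barriers from the reactant at its lowest located minimum; both levels on geometries from B3LYP-D3(BJ)/def2-SVP. From B3LYP-D3(BJ)/def2-SVP to B3LYP-D3(BJ)/def2-TZVP this step's barrier goes from 32.4 kcal/mol to 31.1 kcal/mol: by -1.3 kcal/mol. That move has a median of -1.3 kcal/mol in its class (328 steps computed alike) and runs from -1.7 kcal/mol to -0.7 kcal/mol in eight of ten: this step lies inside that span. In eight of ten or more of these steps the class's median, added to the barrier at B3LYP-D3(BJ)/def2-SVP, gave the barrier at B3LYP-D3(BJ)/def2-TZVP to within 0.6 kcal/mol: on a next step of the class computed alike allow for that much. Held against this step: the sum, 31.1 kcal/mol, lies 0.0 kcal/mol from the barrier at B3LYP-D3(BJ)/def2-TZVP, 31.1 kcal/mol: inside the allowance.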